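`O=[C:8]=[CH:6]F.CCC[CH:3]=[O:4]`

Fluorine sits on C6 of the ketene `O=[C:8]=[CH:6]F`, and C6 is joined to C8, the central carbon, which carries the ketene oxygen. In the aldehyde `CCC[CH:3]=[O:4]`, a propyl chain sits on C3, and O4 is the carbonyl oxygen on that same carbon. Hydrogen is the only other group on C6 and on C3. Two bonds form, C6-C3 and C8-O4. C6-C8 drops to a single bond, and so does C3-O4. The product `CCC[C@@H:3]1[O:4][C:8](=O)[C@H:6]1F` has a four-membered ring. That ring holds C3, C6, C8 and O4, and the propyl chain and the fluorine stay on their carbons, which are now neighbours in the ring.

The forecaster reasoned from the structures that C8 should be the best electrophile of the pair, and that O4 should be the most available nucleophile. It expected the fluorine to make C8 more electrophilic and C6 less nucleophilic. The forecaster concluded that C8-O4 should change before C6-C3, which should close only after the saddle point. The forecaster reasoned that no charged intermediate should form with no solvent around, and that the path should run in one stage. It expected a four-membered ring closing by a twisted approach to be a demanding climb, with no catalyst on hand to activate the aldehyde. The forecaster judged that the transition state should be central, with the ring still open there.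

Now for the path itself, walked from the reactant end. Unless something else is named, an energy here is an electronic energy at B3LYP-D3(BJ)/def2-SVP in the gas phase, and a barrier is counted from the complex of the two partners. Bond orders are Wiberg bond orders in the IAO basis. A chemist following this ring closure keeps an eye on two gaps, C6 to C3 and C8 to O4. 1% into the stretch of the path in which the bonds change, the electronic energy at B3LYP-D3(BJ)/def2-SVP in the gas phase stands at 10.3 kcal/mol above the complex of the two partners; C6-C3 is 2.74 Å long (bond order 0.04), C8-O4 is 2.19 Å long (0.13).

Where does the transition state lie on that stretch? The transition state comes at 24% of the stretch of the path in which the bonds change. The same two gaps are worth reading again right beside it: 25% into the stretch of the path in which the bonds change, the electronic energy at B3LYP-D3(BJ)/def2-SVP in the gas phase stands at 15.5 kcal/mol above the complex of the two partners; C6-C3 is 2.47 Å long (bond order 0.23), C8-O4 is 1.74 Å long (0.47). As to position on the path, the blind forecast that the transition state would be central does not hold: judged by how far the bond changes have come, the transition state is early.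

How high is the climb for anyone planning this reaction? The calculation finds a 15.4 kcal/mol barrier in electronic energy above the complex of the two partners at B3LYP-D3(BJ)/def2-SVP in the gas phase. Beside it stands a 17.4 kcal/mol barrier in electronic energy above the complex of the two partners at ωB97M-V/def2-TZVP//B3LYP-D3(BJ)/def2-SVP in the gas phase. On the height: the blind forecast of 28.0 kcal/mol for the barrier in electronic energy above the complex of the two partners at B3LYP-D3(BJ)/def2-SVP in the gas phase lies 12.6 kcal/mol over the calculated value.

What do the two gaps look like toward the product end of the stretch? 98% into the stretch of the path in which the bonds change, the electronic energy at B3LYP-D3(BJ)/def2-SVP in the gas phase stands at 24.2 kcal/mol below the complex of the two partners; C6-C3 is 1.62 Å long (bond order 0.92), C8-O4 is 1.38 Å long (1.00).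

What sort of path links the two ends? The blind forecast that the path would run in one stage holds: along the path the bonds change in one stage. That leaves the two new bonds: do they change together or one after the other? C8-O4 is half changed at 29% of the stretch of the path in which the bonds change, and C6-C3 is half changed at 41% of that stretch. On the sequence, the blind forecast that C8-O4 would change before C6-C3 along the path has the numbers leaning in its favour: they put C8-O4 ahead, though not by enough on every measure for a firm call.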